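Bonds to make and break, by label, read off `C[C:3]#[N+:5][CH-:1]/[C:7](C)=[N:4]/C(F)F>>C[c:3]1[n:5][cH:1][c:7](C)[n:4]1C(F)F`: C3-N4 is the one to make, and nothing has to break. As drawn, from left to right, this step is a ring closure of a C-imidoyl nitrile ylide to an imidazole. The reactant is an open chain: a methyl group on C3, C3 triple-bonded to N5, N5 singly bonded to C1, C1 singly bonded to C7, and C7 double-bonded to N4. N5 carries the formal positive charge and C1, which bears one hydrogen, the formal negative charge. C7 carries a second methyl group, and N4 carries a difluoromethyl group, with two fluorines and one hydrogen on its carbon. C3 and N4 are the two ends of the chain, and C3-N4 closes a five-membered ring of C3, N5, C1, C7 and N4. The product has neither formal charge. Drawn with localised bonds, C3-N5 drops to a double bond, C7-N4 drops to a single bond, and C1-C7 rises to a double bond. In the product, N4 has three neighbours: C3, C7 and the difluoromethyl carbon. N5 has two, C3 and C1. No structure was relaxed in a solvent model: each such model acts on the gas-phase geometries as they are; as its zero a barrier has the reactant at its lowest located minimum; one level serves throughout, B3LYP-D3(BJ)/def2-SVP, and the energies are electronic. For this step the calculation gives a barrier of 1.3 kcal/mol in the gas phase and of 2.3 kcal/mol in a conductor-like polarizable continuum model of toluene: a change of +1.0 kcal/mol. Across the 64 steps counted in this class, the same change of medium shifts the barrier by +0.5 kcal/mol in the median, and by +0.2 kcal/mol to +0.8 kcal/mol in eight of ten; this step is one of the counted; it lies above that span. Where a further step of this class comes in, to get the barrier in the conductor-like model of toluene, add 0.5 kcal/mol to the one in the gas phase; the margin that goes with the estimate is 0.3 kcal/mol, the farthest that the span runs from its median; what the margin covers is the shift's spread among the counted steps, not a model's error; more than half of the median shift is margin here (0.3 kcal/mol of 0.5 kcal/mol): the direction carries to a further step, the size much less so. This step's barrier by the rule is 1.3 kcal/mol plus 0.5 kcal/mol, which is 1.8 kcal/mol; the calculation in the conductor-like model of toluene gives 2.3 kcal/mol, so that 0.5 kcal/mol lies between the two, outside the margin; without the 0.5 kcal/mol of the rule the gap is 1.0 kcal/mol.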